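The bonds that have to be made and broken are read off by their atom labels from the reaction `N#Cc1cccc(-c2ccc([C:4]3=[CH:3][C:1](=[O:10])[C:8](=[O:7])[O:2]3)cc2)c1>>N#Cc1cccc(-c2ccc([C:4]([CH:3]=[C:1]=[O:10])=[O:2])cc2)c1.[C-:8]#[O+:7]`. The step drawn here, read from left to right, is a loss of carbon monoxide from a furan-2,3-dione to an alpha-oxoketene. The reactant holds a five-membered ring of four carbons and one oxygen, with two carbonyl groups on neighbouring ring atoms and one carbon-carbon double bond. Going round this ring, O2 is bonded to C8, C8 to C1, C1 to C3, C3 to C4, and C4 back to O2. C8 carries O7 as its carbonyl oxygen, C1 carries O10 as its carbonyl oxygen, and C3 and C4 share the double bond. C3 bears one hydrogen and no other group. C4 bears a benzene ring, which is joined at its para position to a second benzene ring, and that second ring carries a cyano group meta to the link between the two rings. C1 and C8 bear no hydrogen. Two bonds break, O2-C8 and C8-C1, and both belong to C8. No bond forms between atoms that were unbonded in the reactant. C8 leaves the ring with O7 alone, as carbon monoxide `[C-:8]#[O+:7]`. What stays is an open chain, the alpha-oxoketene `N#Cc1cccc(-c2ccc([C:4](=[O:2])[CH:3]=[C:1]=[O:10])cc2)c1`, in which O2, C4, C3, C1 and O10 are bonded in that sequence. Four drawn bond orders change in the same step. O2-C4 rises to a double bond, so O2 ends as the oxygen of a ketone carbonyl group at C4. C3-C4 drops to a single bond. C1-C3 rises to a double bond. C8-O7 rises to a triple bond in the carbon monoxide. The bond between C1 and O10 is drawn double on both sides, so C1 ends with two double bonds, to C3 and to O10. C3 keeps its hydrogen and stands between the ketone carbon C4 and the ketene carbon C1. Among the reacting atoms, C4 is the one that carries a carbon substituent, the benzene ring with its cyanophenyl group, and this substituent is drawn the same on both sides. One molecule gives two, and every atom of the reactant appears in one of the two products. How far a bond has come means the share that it has made of its change in Wiberg bond order between the path's two ends; energies are electronic, at B3LYP-D3(BJ)/def2-SVP, in the gas phase, counted from the minimum at the reactant end of the path. This step's barrier is 28.3 kcal/mol and its reaction energy +19.0 kcal/mol. At the saddle point O2-C8 measures 2.07 Å (bond order 0.25) and C8-C1 measures 2.08 Å (bond order 0.36). 67%: so far, on the mean, the two breaking bonds have come at the saddle point; over 158 steps of the class, computed alike, the median is 69%, and the middle eight tenths run from 65% to 74%: this step lies inside that span. Halved at the median of their reaction energies, +18.8 kcal/mol, these steps show a median of 67% at the saddle points of the less uphill half and of 72% in the other half: in this class the bonds have come less far at the saddle points of the less uphill steps; this step is of the more uphill half. Three classes computed alike, in the order of their median reaction energies, each with that median and with the median of how far the bonds have come at its saddle points: 273 steps of the kind a 1,3-dipolar cycloaddition of a nitrile imine to an alkene: -56.0 kcal/mol, 23%; 43 steps of the kind a 4 pi electrocyclic ring closure of a pentadienyl cation: -19.5 kcal/mol, 29%; this step's own class, 158 steps: +18.8 kcal/mol, 69%. In 78 of every 100 steps of this step's class the bond that stands in O2-C8's place is further along at the saddle point than the one in C8-C1's, in 0 the other way round; in 22 the two are level or no call can be made; in this step O2-C8 is the further along. Within 5 points of the median of this step's class: there lie eight of ten or more of its steps, and so much a next step of the class has to allow for; less far the less uphill that next step is.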